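`c1ccc(O[C:5]([S:7][CH2:4][CH:1]=[CH2:9])=[CH2:6])cc1>>c1ccc(O[C:5](=[S:7])[CH2:6][CH2:9][CH:1]=[CH2:4])cc1`

Of the bond between the sulfur atom and the allyl methylene group, which is given up, and the bond between the two terminal methylene carbons, which is made, which has come furthest at the transition state?

As drawn, the reactant is an allyl sulfide whose sulfur sits on a vinyl carbon that also bears a phenoxy group. The product is a phenyl thionoester with a butenyl chain. C6-C9 forms and S7-C4 breaks.

Reactant end of the path, transition state, product end: in that order, the Wiberg orders (IAO basis, at B3LYP-D3(BJ)/def2-SVP) of the bonds that change: C6-C9 0.00, 0.33, 0.97; S7-C4 0.96, 0.45, 0.00; C5-S7 1.02, 1.33, 1.74; C4-C1 1.04, 1.43, 1.97; C6-C5 1.86, 1.50, 1.00; C1-C9 1.95, 1.51, 1.03.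

S7-C4 joins the sulfur to the allyl methylene carbon, and C6-C9 joins the methylene end of the vinyl group to the methylene end of the allyl group. In the calculation, among the bonds that form or break the one furthest along at the transition state is S7-C4, which breaks, at 54% of its change in bond order; the one least far along is C6-C9, which forms, at 33%.

Over the bonds that form or break (C6-C9 and S7-C4), and not over those that only change their order, the synchronicity at the transition state comes to 0.77; at 1 all of them would have gone through the same share of their change in bond order.

The IAO charges on the labelled atoms, at B3LYP-D3(BJ)/def2-SVP, in e, again at the reactant end of the path, the transition state and the product end: C6 -0.33, -0.29, -0.25; C5 0.08, 0.09, 0.14; S7 0.10, -0.08, -0.16; C4 -0.31, -0.25, -0.30; C1 -0.12, -0.15, -0.12; C9 -0.29, -0.23, -0.23.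

S7 is the sulfur atom, bonded in the reactant to the allyl methylene carbon and to the vinyl carbon that holds the phenoxy oxygen, and drawn in the product within the thiocarbonyl group. The computed charges show that on the way to the transition state S7 has become more negative by 0.18 e: the largest such shift among the labelled atoms.

Taken together, the labelled atoms bear less charge, whatever its sign, at the transition state than at either end of the path.

Added up over the changing bonds that end at one atom, the Wiberg orders at the reactant end of the path, at the transition state and at the product end come to: S7 (S7-C4 and C5-S7): 1.98, 1.78, 1.74, at the transition state neither lowest nor highest by as much as 0.10.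

The reacting atoms form a ring of six atoms at the transition state, a boat; S7 is the sulfur in that ring. For this passage the calculation finds a barrier of 28.7 kcal/mol in electronic energy above the reactant at its lowest located minimum at ωB97M-V/def2-TZVP//B3LYP-D3(BJ)/def2-SVP in the gas phase.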